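First reaction: `[H]/[N:12]=[CH:9]/[CH:10](C)[N:14]=[C:6]=O>>C[C:10]1=[N:14][C:6](=O)[NH:12][CH2:9]1`. Second reaction: `N[C:1](CO)([C-:5]=[NH2+:3])[NH2:13]>>N[C:1](CO)=[C:5]([NH2:13])[NH2:3]`.

Start with the first reaction and what goes in. The reactant `[H]/[N:12]=[CH:9]/[CH:10](C)[N:14]=[C:6]=O` is an open chain built around one carbon with four single bonds, C10. C10 carries a methyl group, the hydrogen H10, the imine carbon C9 and the isocyanate nitrogen N14. On the imine side, C9 has one hydrogen of its own and a double bond to N12, and N12 has one hydrogen. On the isocyanate side, N14 is doubly bonded to C6, and C6 is doubly bonded to its oxygen. Counting bonds to hydrogen off the drawing: three in the methyl group, then one each on C10, C9 and N12, six altogether.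

Now the changes. Two bonds form: N12-C6 closes the chain into a ring, and C9-H10 is the new bond that puts the hydrogen on what was the imine carbon. C10-H10 breaks, the one bond that does. Three bonds change order in the drawing: C10-N14 rises to a double bond, C6-N14 drops to a single bond, and C9-N12 drops to a single bond. The product `C[C:10]1=[N:14][C:6](=O)[NH:12][CH2:9]1` is a five-membered ring running C10, N14, C6, N12, C9 and back to C10. In it C9 is a methylene with two hydrogens, N12 is a ring nitrogen that keeps its hydrogen and now sits next to the carbonyl carbon C6, and C10 has its methyl group but no hydrogen. The oxygen on C6 stays doubly bonded on both sides of the arrow. The isocyanate group and the open-chain imine are gone. At the saddle point the reacting atoms H10, C9, N12, C6, N14 and C10 form a ring of six atoms.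

Each barrier is counted from the minimum at the reactant end of the path; all stand at ωB97M-V/def2-TZVP on geometries from B3LYP-D3(BJ)/def2-SVP in the gas phase. A frequency calculation at B3LYP-D3(BJ)/def2-SVP gives the zero-point and thermal terms; the temperature is 298.15 K. The barrier of the first reaction, kind by kind, in kcal/mol: 27.5 (electronic energy), 25.6 (with zero-point energy), 24.8 (enthalpy), 27.0 (free energy, harmonic, 1 atm), 26.7 (free energy, low modes after Grimme, 1 M).

The second reaction starts from `N[C:1]([NH2:13])([C-:5]=[NH2+:3])CO`. Here too the centre is a carbon with four single bonds, C1. It carries an amino group without a label, the amino group N13, a hydroxymethyl group and C5. C5 has two neighbours, C1 and N3, and no hydrogen. It is drawn with a formal negative charge and a double bond to N3, which bears two hydrogens and the formal positive charge, and the molecule is neutral overall. Bonds to hydrogen, counted off the drawing: two on each of the three nitrogens, two on the methylene, one on the oxygen, nine altogether.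

The changes: C5-N13 forms and C1-N13 breaks, which means the amino group N13 moves with both its hydrogens from C1 to the neighbouring C5. C5-C1 rises to a double bond, and C5-N3 drops to a single bond. The product `[NH2:13][C:5]([NH2:3])=[C:1](N)CO` is an alkene free of formal charges: C5 bears the two amino groups N13 and N3, while C1 keeps the unlabelled amino group and the hydroxymethyl group. At the saddle point C1, C5 and N13 form a ring of three, and the changing bond to N3 lies outside it. Every bond to hydrogen of the reactant drawing is found again in the product drawing, on the same atom.

The barrier of the second reaction, kind by kind, in kcal/mol: 27.9 (electronic energy), 25.8 (with zero-point energy), 25.6 (enthalpy), 26.2 (free energy, harmonic, 1 atm), 26.0 (free energy, low modes after Grimme, 1 M). From 1 atm to 1 M neither free-energy barrier moves: in each reaction one species becomes one saddle point. What is left of the last step once the standard state is set aside, -0.3 in the first reaction and -0.2 kcal/mol in the second, is the low modes' treatment after Grimme.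

Side by side, from the drawings alone. Both reactants are open chains with several nitrogens, and in both the central carbon with four single bonds ends with a double bond. In both, something leaves that carbon for the carbon next door: a hydrogen in the first reaction, an amino group in the second. The differences are many. The first reaction closes a five-membered ring, the second stays an open chain. The first forms two bonds and breaks one, the second forms one and breaks one. The first has no formal charges on either side, the second starts with a pair of them and ends with none. The first has a carbonyl oxygen, the second a hydroxyl group.

Read off the drawings, in the first reaction a hydrogen is among the atoms whose bonds form or break, in the second reaction none is; both start from one molecule and end as one. For the ring closure with its hydrogen shift and the amino shift set next to each other, in electronic energy and in free energy (low modes after Grimme, 1 M) alike the two barriers lie within 1.0 kcal/mol of each other. A hydrogen travels in one case and an amino group in the other: zero-point energy shifts the first reaction's barrier by -1.9 and the second's by -2.1 kcal/mol: the two steps are about the same. Of the bonds to hydrogen, C10-H10 is the one that breaks; the first reaction has six modes above 2,500 cm-1 in the reactant and five at the saddle point; the second has nine and nine; in both the first count equals the number of bonds to hydrogen atoms. Going on from the count of bonds to hydrogen, the modes above 2,500 cm-1 move the first reaction's barrier by -3.8 and the second's by -0.1 kcal/mol: the first reaction's part is the lower by 3.7 kcal/mol; all other modes together move the first's by +1.9 and the second's by -2.0 kcal/mol. Beyond these two molecules, in 79 of 100 pairs of this kind the zero-point step is the lower where a hydrogen is among the atoms whose bonds form or break; in this pair the two steps are about the same. H10 leaves C10 and ends on C9, and the first reaction's zero-point step, -1.9 kcal/mol, lies above the last tenth of the 830 reactions from one molecule, where a hydrogen goes from carbon to carbon: median -3.7, first and last tenth -5.2 and -2.7 kcal/mol. N13, C1 and C5 make up the three-atom ring of the amino shift, and the second reaction's zero-point step, -2.1 kcal/mol, lies between the first and the last tenth of the 665 reactions from one molecule with no hydrogen among the atoms whose bonds form or break, whose changing bonds close a ring of three: median -1.8, first and last tenth -2.6 and -1.0 kcal/mol.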